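Notes to self, starting from the drawing: `N#C[C:2]#[N+:6][O-:4].COC(=O)C1=CC(=O)[CH:7]=[CH:3]C1=O>>COC(=O)C1=CC(=O)[C@@H:7]2[C:2](C#N)=[N:6][O:4][C@@H:3]2C1=O`. C2 carries the cyano group and is bonded to N6, which is bonded to O4. In the six-membered ring of the other partner, C7 and C3 are doubly bonded to each other, and each is bonded to a ring carbonyl carbon. The ester group stands on the ring's other alkene carbon, which is bonded to the carbonyl carbon next to C3. C2-C7 forms, O4-C3 forms, C2-N6 drops from a triple to a double bond, and C7-C3 drops to a single bond. A new five-membered ring contains C2, N6, O4, C3 and C7.

As drawn, from left to right, this step is a 1,3-dipolar cycloaddition of a nitrile oxide to an alkene.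

The forecaster reasoned that the cyano group would make the dipole strongly electrophilic. It reasoned that the ring was also electron poor. With both partners short of electrons, neither frontier-orbital pairing should be especially favourable. The forecaster thought nitrile oxides intrinsically reactive dipoles. The forecaster expected a barrier somewhat above that of a simple alkene because both partners were electron poor. The forecaster expected a downhill step because pi bonds would give way to two new single bonds. It reasoned that the ring would give up part of its enedione stabilization and that this would trim the gain.

Now the convention: unless the sentence names something else, read every energy as electronic energy at ωB97M-V/def2-TZVP on geometries from B3LYP-D3(BJ)/def2-SVP in the gas phase and every barrier as measured from the separated molecules. The calculation finds a barrier of 12.2 kcal/mol in electronic energy above the separated molecules at ωB97M-V/def2-TZVP//B3LYP-D3(BJ)/def2-SVP in the gas phase. The blind forecast of 10.0 kcal/mol for the barrier in electronic energy above the separated molecules at ωB97M-V/def2-TZVP//B3LYP-D3(BJ)/def2-SVP in the gas phase was 2.2 kcal/mol too low.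

Going through the kinds of energy, zero-point energy comes first, with a barrier of 12.2 kcal/mol in electronic energy with zero-point energy above the separated molecules at ωB97M-V/def2-TZVP//B3LYP-D3(BJ)/def2-SVP in the gas phase. Enthalpy comes next, with a barrier of 11.8 kcal/mol in enthalpy above the separated molecules at ωB97M-V/def2-TZVP//B3LYP-D3(BJ)/def2-SVP in the gas phase. Free energy brings a barrier of 23.4 kcal/mol in free energy (harmonic, 1 atm) above the separated molecules at ωB97M-V/def2-TZVP//B3LYP-D3(BJ)/def2-SVP in the gas phase.

The treatment of low modes after Grimme places each vibration's entropy between that of a harmonic oscillator and that of a free rotor, closer to the rotor the softer the vibration, while zero-point energy and enthalpy stay harmonic. That treatment brings a barrier of 24.3 kcal/mol in free energy (low modes after Grimme, 1 atm) above the separated molecules at ωB97M-V/def2-TZVP//B3LYP-D3(BJ)/def2-SVP in the gas phase. Changing the standard state, the harmonic treatment comes to a barrier of 21.5 kcal/mol in free energy (harmonic, 1 M) above the separated molecules at ωB97M-V/def2-TZVP//B3LYP-D3(BJ)/def2-SVP in the gas phase. The Grimme treatment at that standard state comes to a barrier of 22.4 kcal/mol in free energy (low modes after Grimme, 1 M) above the separated molecules at ωB97M-V/def2-TZVP//B3LYP-D3(BJ)/def2-SVP in the gas phase.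

On to the levels. With the saddle point and the minima on both sides kept as optimised at B3LYP-D3(BJ)/def2-SVP, the barrier in electronic energy above the separated molecules in the gas phase comes to 9.0 kcal/mol at B3LYP-D3(BJ)/def2-SVP, 11.4 kcal/mol at B3LYP-D3(BJ)/def2-TZVP, 10.9 kcal/mol at PBE0-D3(BJ)/def2-TZVP, 13.4 kcal/mol at ωB97X-D/6-311+G(d,p) and 12.2 kcal/mol at ωB97M-V/def2-TZVP. Taking each against the geometry's own level, from B3LYP-D3(BJ)/def2-SVP to B3LYP-D3(BJ)/def2-TZVP//B3LYP-D3(BJ)/def2-SVP the barrier, counted from the separated molecules, rises by 2.4 kcal/mol; both barriers are in electronic energy in the gas phase. From B3LYP-D3(BJ)/def2-SVP to PBE0-D3(BJ)/def2-TZVP//B3LYP-D3(BJ)/def2-SVP the barrier, counted from the separated molecules, rises by 1.9 kcal/mol; both barriers are in electronic energy in the gas phase. From B3LYP-D3(BJ)/def2-SVP to ωB97X-D/6-311+G(d,p)//B3LYP-D3(BJ)/def2-SVP the barrier, counted from the separated molecules, rises by 4.4 kcal/mol; both barriers are in electronic energy in the gas phase.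

Continuum media come last: the barrier, counted from the separated molecules, moves by 0.1 kcal/mol on the way from the gas phase into a conductor-like polarizable continuum model of acetonitrile, at B3LYP-D3(BJ)/def2-SVP, in electronic energy: the two values count as about the same, and the barrier, counted from the separated molecules, moves by 0.3 kcal/mol on the way from the gas phase into the SMD (solvation model based on density) continuum model of acetonitrile, at B3LYP-D3(BJ)/def2-SVP, in electronic energy: the two values count as about the same. Then the second solvent: the barrier, counted from the separated molecules, moves by 0.1 kcal/mol on the way from the gas phase into a conductor-like polarizable continuum model of toluene, at B3LYP-D3(BJ)/def2-SVP, in electronic energy: the two values count as about the same, and the barrier, counted from the separated molecules, rises by 1.5 kcal/mol on the way from the gas phase into the SMD (solvation model based on density) continuum model of toluene, at B3LYP-D3(BJ)/def2-SVP, in electronic energy.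

Now where the step leads. The path ends with a reaction energy that comes to -38.6 kcal/mol in electronic energy between the minima at the two ends of the path at ωB97M-V/def2-TZVP//B3LYP-D3(BJ)/def2-SVP in the gas phase. The optimisation level returns a reaction energy that comes to -26.2 kcal/mol in electronic energy between the minima at the two ends of the path at B3LYP-D3(BJ)/def2-SVP in the gas phase. The relaxed molecules show a reaction energy that comes to -42.1 kcal/mol in electronic energy between the separate, relaxed molecules of the two sides at ωB97M-V/def2-TZVP//B3LYP-D3(BJ)/def2-SVP in the gas phase. The blind forecast of -38.0 kcal/mol for the reaction energy in electronic energy between the separate, relaxed molecules of the two sides at ωB97M-V/def2-TZVP//B3LYP-D3(BJ)/def2-SVP in the gas phase was 4.1 kcal/mol too high.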